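Question: what happens in the step `c1cncc(-[c:5]2cc[c:8]([O:7][CH2:11][CH:2]=[CH2:6])[cH:3][cH:10]2)c1>>C1=C[C:5](c2cccnc2)=[CH:10][C@@H:3]([CH2:6][CH:2]=[CH2:11])[C:8]1=[O:7]`, and what barrier does the calculation give for it?

Answer: C8 of the benzene ring carries the ether oxygen O7, and O7 carries the allyl group through its methylene carbon C11. From C11 the chain runs on to the vinyl carbon C2 and ends at the terminal methylene carbon C6. C3 is a ring carbon next to C8 and bears a hydrogen. C10 is the next ring carbon along and also bears a hydrogen. C5, opposite C8, carries a second six-membered ring that holds one nitrogen atom, and no bond of that second ring changes.

In the product as drawn, C6 is attached to C3, and C3 carries one hydrogen and the allyl chain. C3 is now a saturated ring carbon and a stereocentre. O7 stands on C8 alone, as a ketone oxygen. The other end of the chain, C11, is a terminal methylene carbon in a double bond to C2. The allyl group has therefore reached C3 through the end that was remote from oxygen, and it is inverted. The carbocycle is now a cyclohexadienone, with a double bond between C10 and C5 and a second double bond between the two unlabelled ring carbons.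

This is a Claisen rearrangement of an allyl aryl ether to the ortho position. Comparing the two drawings, one new carbon-carbon bond joins C3 to C6, and one carbon-oxygen bond, O7-C11, breaks. At the saddle point C3, C6, C2, C11, O7 and C8 form a ring with the shape of a boat. C10 lies outside that ring, and C3-C10 and C10-C5 are changing bonds outside it.

No structure was relaxed in a solvent: each number there rests on single points at the gas-phase geometries and is set against the gas phase; energies are electronic, at B3LYP-D3(BJ)/def2-SVP, the barrier counted from the minimum at the reactant end of the path; 0.5 kcal/mol or less counts as about the same.

The calculation gives the rearrangement a barrier of 37.6 kcal/mol in the gas phase.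

In the conductor-like model acetonitrile lowers the barrier by 2.3 kcal/mol and toluene lowers it by 1.2 kcal/mol.

In SMD acetonitrile lowers the barrier by 1.7 kcal/mol and toluene lowers it by 0.8 kcal/mol.

Between the conductor-like model and SMD the barrier differs most for acetonitrile: by 0.6 kcal/mol, SMD's being the higher.

By charge is meant the IAO charge.

The labelled atoms as drawn are the allyl carbons C11, C2 and C6, the ether oxygen O7 and the ring carbons C8, C3, C10 and C5; at them C3-C6 forms, O7-C11 breaks, C8-O7 rises to a double bond, C11-C2 rises to a double bond, C10-C5 rises to a double bond, C3-C8 drops to a single bond, C2-C6 drops to a single bond and C3-C10 drops to a single bond.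

At the transition state the labelled atoms bear 0.21 e more charge, signs aside, than at the reactant end of the path.

In every 100 steps computed alike whose labelled atoms bear over 0.10 e more charge, signs aside, at the transition state, acetonitrile in the conductor-like model lowers the barrier in 71, raises it in 9 and leaves it about the same in 20: this step belongs to the 71 with the lower barrier; in SMD acetonitrile lowers this step's barrier.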